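Methylthio member: `O=S(=O)(c1ccccc1)[CH:2]=[N+:5]=[N-:7].CS[C:6]#[CH:4]>>CS[C:6]1=[CH:4][C@@H:2](S(=O)(=O)c2ccccc2)[N:5]=[N:7]1`. Methyl member: `O=S(=O)(c1ccccc1)[CH:2]=[N+:5]=[N-:7].C[C:6]#[CH:4]>>C[C:6]1=[CH:4][C@@H:2](S(=O)(=O)c2ccccc2)[N:5]=[N:7]1`. One class holds both reactions shown: taken from left to right as drawn, either one is a 1,3-dipolar cycloaddition of a diazo compound to an alkyne.

The methylthio member and the methyl member start from the same diazo compound, `[N-:7]=[N+:5]=[CH:2]S(=O)(=O)c1ccccc1`. In it, C2 carries one hydrogen and a phenylsulfonyl group and is double-bonded to N5, which is double-bonded in turn to the end nitrogen, N7. N5 carries a positive formal charge and N7 a negative one. The partner on each left-hand side is a terminal alkyne: C4 carries a hydrogen, C6 carries the group that varies, and C4-C6 is a triple bond.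

Each right-hand side is one neutral molecule built around a five-membered ring of C2, C4, C6, N7 and N5. Two bonds form, C2-C4 and N7-C6, and they tie both ends of the alkyne to the diazo compound. C2-N5 drops to a single bond, and C4-C6 is a double bond in the ring. Both formal charges are gone, and no pair of bonded atoms comes apart.

The one changed group stands on C6. In the methylthio member, C6 bears a sulfur atom that carries a methyl group; in the methyl member, C6 bears the methyl group directly. On each side this group sits on an atom whose bonds change: on the left at one end of the triple bond, on the right on the ring carbon joined to N7 and double-bonded to C4.

For both members the reaction energy is taken between the separate, relaxed molecules of the two sides, right-hand side less left-hand side; reactants and products keep the structures optimised at B3LYP-D3(BJ)/def2-SVP, where their harmonic frequencies are computed as well; which member has the lower, that is the more negative, reaction energy is said only for differences above 1.0 kcal/mol; the level B3LYP-D3(BJ)/def2-SVP and the gas phase are common to the four reaction energies; zero-point correction means adding, for each molecule, the energy that its harmonic vibrations keep at absolute zero. In electronic energy, -59.1 kcal/mol is computed as the reaction energy of the methylthio member, -57.2 kcal/mol as that of the methyl member; the methylthio member's reaction energy is the lower of the two, by 1.9 kcal/mol. The methylthio member's reaction energy in the zero-point-corrected energy amounts to -54.5 kcal/mol, the methyl member's to -52.5 kcal/mol, so that the methylthio member lies 2.0 kcal/mol lower. The difference, the methyl member's reaction energy less the methylthio member's, is what a formal exchange would cost or give: the methyl member's reaction forwards together with the methylthio member's backwards. The step from electronic energy to the zero-point-corrected energy changes the reaction energy of the methylthio member by +4.6 kcal/mol and that of the methyl member by +4.7 kcal/mol; the difference reads +1.9 kcal/mol in electronic energy and +2.0 kcal/mol in the zero-point-corrected energy and so changes by 0.1 kcal/mol. The count for this class covers 566 pairs built from 491 reactions: this change of the kind of energy shifts a reaction energy by 4.8 kcal/mol and the difference within a pair by 0.2 kcal/mol, median sizes; in eight pairs out of ten the difference changes by at most 0.5 kcal/mol; a lower member can be named in electronic energy in 448 pairs: in the zero-point-corrected energy the same member is lower in 440, the other in none, and the call is too close in 8; the pairs counted for the class include this pair. Looking ahead to the next pair of this class, the difference in electronic energy is kept as the estimate in the zero-point-corrected energy, with 0.5 kcal/mol either way covering eight cases out of ten; the lower member stays the lower in 440 of 448 pairs that can be ranked; a difference changes by 0.2 kcal/mol in the median, a reaction energy on its own shifts by 4.8 kcal/mol: at least twice as much; the accuracy of the harmonic treatment is not what these counts test. This pair's own difference changes by 0.1 kcal/mol between the two settings, within the rule's 0.5 kcal/mol; and the methylthio member keeps the lower reaction energy from electronic energy to the zero-point-corrected energy.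

How often such an estimate holds was counted on some computed cases of the class; for further cases it may hold less often.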